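The forecaster thought of a ring of six atoms on seeing the structures. The step to be read is `CO[C:6](=[CH2:3])[O:5][CH2:8][C:9]#[C:1]c1ccc(C#N)cc1>>CO[C:6]([CH2:3][C:1](c1ccc(C#N)cc1)=[C:9]=[CH2:8])=[O:5]`. As drawn, from left to right, this step is a propargyl Claisen-type [3,3]-sigmatropic rearrangement to an allene.

The labels can be followed along the chain of the reactant. C3 is a methylene end, doubly bonded to C6. C6 also carries a methoxy group and O5, and O5 is joined to the methylene carbon C8. C8 is joined to C9, C9 is triply bonded to C1, and C1 bears the ring with the cyano group in the para position. In the product, C3-C1 is a new bond and O5-C8 is lost. C6-O5 rises to a double bond, which makes C6 the carbon of an ester that still keeps its methoxy group. C3-C6 drops to a single bond, so C3 is now a methylene group between the ester carbon and C1. C8-C9 rises to a double bond, and C9-C1 goes from a triple bond to a double bond. C8, C9 and C1 therefore make up the allene, with C8 as its methylene end and the aryl ring still on C1. Counting from C3 through C6, O5, C8 and C9 to C1 gives the six atoms of the ring at the transition state.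

The forecaster reasoned that the methoxy group on C6 would push electron density into the ketene acetal and make C3 nucleophilic. It reasoned that the cyanophenyl ring would withdraw electron density from the alkyne, and that C1 would then be a better acceptor for C3, mistaking C1 for the electrophilic end, which with such a ring is the far carbon, C9. On that reasoning, the forecaster judged that this help should lower the barrier. Attack on a linear alkyne carbon was thought to cost some bending of the alkyne, and that cost should keep the barrier up. The forecaster weighed these effects and guessed a figure for the barrier. The forecaster expected a loose, polarized transition state. The breaking bond should be clearly stretched there, and the forming bond should still be long. The forecaster reasoned that the step would be strongly downhill, with a new carbon-carbon bond and a carbonyl double bond replacing a weaker carbon-oxygen single bond. It concluded that the transition state should be early, with neither bond far along.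

The calculation locates a saddle point with a single imaginary frequency of 493i cm-1. The path has a single stage. What remains is to attach energies and distances to this path. For the energies, energies are given in electronic energy at ωB97M-V/def2-TZVP//B3LYP-D3(BJ)/def2-SVP in the gas phase and a barrier is counted from the minimum at the reactant end of the path, unless something else is named. The overall step comes out with a -40.9 kcal/mol reaction energy in electronic energy between the minima at the two ends of the path at ωB97M-V/def2-TZVP//B3LYP-D3(BJ)/def2-SVP in the gas phase. For the climb to the saddle point, the calculation arrives at a barrier that comes to 23.1 kcal/mol in electronic energy above the minimum at the reactant end of the path at ωB97M-V/def2-TZVP//B3LYP-D3(BJ)/def2-SVP in the gas phase. The blind forecast of 25.0 kcal/mol for the barrier in electronic energy above the minimum at the reactant end of the path at ωB97M-V/def2-TZVP//B3LYP-D3(BJ)/def2-SVP in the gas phase turned out 1.9 kcal/mol too high, which counts as a hit.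

Geometry is the next question, beginning with the bond that is lost. The optimised structures have an O5-C8 distance of 1.43 Å at the reactant end of the path and an O5-C8 distance of 1.72 Å at the transition state. The forecast of 2.02 Å for O5-C8 turned out 0.30 Å too long.

The new bond closes the ring at its other side. Its two computed values are a C3-C1 distance of 1.53 Å at the product end of the path and a C3-C1 distance of 2.26 Å at the transition state. The forecast of 2.30 Å for C3-C1 turned out 0.04 Å too long, which counts as a hit.

Distances alone leave open how far each bond has changed, and bond orders speak to that. Here, by bond order is meant the Wiberg bond order in the IAO basis, by charge the IAO charge, at B3LYP-D3(BJ)/def2-SVP. The two bonds drawn as forming and breaking appear as C3-C1 with a bond order of 0.30 at the transition state and O5-C8 with a bond order of 0.58. The remaining ring bonds on the oxygen side of the chain appear as C6-O5 with a bond order of 1.28 and C3-C6 with a bond order of 1.45. On the alkyne side stand C8-C9 with a bond order of 1.31 and C9-C1 with a bond order of 2.35. Measured against the two ends of the path, C3-C1 stands at 31% of its change in bond order, and O5-C8 stands at 37% of its change in bond order. On average the two forming and breaking bonds stand at 34% of their change in bond order, and the structure has a synchronicity of 0.91 at the transition state. On the position of the saddle point along the path, the blind forecast that the transition state would be early holds: the transition state is early.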